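`CC(C)[C:2]1([Se@@:4](C)=[O:3])CC[CH2:9]1`

I look at the drawing. C2 is a carbon of a four-membered ring. It bears an isopropyl group and the selenium Se4. Se4 carries a methyl group and the oxygen O3. C9 is the ring neighbour of C2, and it bears H9. The reaction is `CC(C)[C:2]1([Se@@:4](C)=[O:3])CC[CH2:9]1>>CC(C)[C:2]1=[CH:9]CC1.C[Se:4][OH:3]`. The step drawn here, read from left to right, is a selenoxide syn elimination. I read the changes off the two sides: H9-O3 forms, H9-C9 breaks and C2-Se4 breaks. C9-C2 rises to a double bond, and Se4-O3 drops to a single bond.

What should this cost? The forecaster reasoned that O3 would serve as an internal base. It reasoned that a tertiary C2 would weaken the carbon-selenium bond. The forecaster expected the neighbouring cis hydrogen to lie close to the selenium already. A barrier somewhat below that of a simple secondary selenoxide should come of this. The forecaster reasoned that the new double bond and the new oxygen-hydrogen bond would repay the two lost bonds. It expected a downhill step, but it thought a double bond in a four-membered ring would limit the gain.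

Now I need a number for the climb. What follows is electronic energy at ωB97M-V/def2-TZVP on geometries from B3LYP-D3(BJ)/def2-SVP in the gas phase, with each barrier counted from the reactant at its lowest located minimum, wherever nothing else is named. The calculation gives a 26.7 kcal/mol barrier at ωB97M-V/def2-TZVP//B3LYP-D3(BJ)/def2-SVP in the gas phase, in electronic energy, above the reactant at its lowest located minimum. The blind forecast of 18.0 kcal/mol for the barrier in electronic energy above the reactant at its lowest located minimum at ωB97M-V/def2-TZVP//B3LYP-D3(BJ)/def2-SVP in the gas phase turned out 8.7 kcal/mol too low. I take that climb as my reference and commit to it.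

So far I have bare electronic energy. I move through the kinds one at a time. Adding zero-point energy, I get a 22.6 kcal/mol barrier at ωB97M-V/def2-TZVP//B3LYP-D3(BJ)/def2-SVP in the gas phase, in electronic energy with zero-point energy, above the reactant at its lowest located minimum. Enthalpy brings a 22.6 kcal/mol barrier at ωB97M-V/def2-TZVP//B3LYP-D3(BJ)/def2-SVP in the gas phase, in enthalpy, above the reactant at its lowest located minimum. The free energy of activation is the free-energy difference between the saddle point and the reactant minimum, the quantity that enters the rate of a step. Here I find a 22.2 kcal/mol barrier at ωB97M-V/def2-TZVP//B3LYP-D3(BJ)/def2-SVP in the gas phase, in free energy (harmonic, 1 atm), above the reactant at its lowest located minimum. The other standard state gives a 22.2 kcal/mol barrier at ωB97M-V/def2-TZVP//B3LYP-D3(BJ)/def2-SVP in the gas phase, in free energy (harmonic, 1 M), above the reactant at its lowest located minimum. Treating the low modes apart gives a 22.3 kcal/mol barrier at ωB97M-V/def2-TZVP//B3LYP-D3(BJ)/def2-SVP in the gas phase, in free energy (low modes after Grimme, 1 atm), above the reactant at its lowest located minimum. With the other standard state I write a 22.3 kcal/mol barrier at ωB97M-V/def2-TZVP//B3LYP-D3(BJ)/def2-SVP in the gas phase, in free energy (low modes after Grimme, 1 M), above the reactant at its lowest located minimum. The barrier, counted from the reactant at its lowest located minimum, falls by 4.5 kcal/mol when free energy (harmonic, 1 atm) takes the place of electronic energy at B3LYP-D3(BJ)/def2-SVP in the gas phase.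

Now the method. Level after level on the same structures (the saddle point and the minima on both sides, from B3LYP-D3(BJ)/def2-SVP), the barrier in electronic energy above the reactant at its lowest located minimum in the gas phase reads 18.5 kcal/mol at B3LYP-D3(BJ)/def2-SVP, 21.0 kcal/mol at B3LYP-D3(BJ)/def2-TZVP, 24.0 kcal/mol at ωB97X-D/def2-SVP and 26.7 kcal/mol at ωB97M-V/def2-TZVP. From B3LYP-D3(BJ)/def2-SVP to B3LYP-D3(BJ)/def2-TZVP//B3LYP-D3(BJ)/def2-SVP the barrier, counted from the reactant at its lowest located minimum, rises by 2.5 kcal/mol; both barriers are in electronic energy in the gas phase. From B3LYP-D3(BJ)/def2-SVP to ωB97X-D/def2-SVP//B3LYP-D3(BJ)/def2-SVP the barrier, counted from the reactant at its lowest located minimum, rises by 5.5 kcal/mol; both barriers are in electronic energy in the gas phase.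

Solvent comes last. At B3LYP-D3(BJ)/def2-SVP, in electronic energy, a conductor-like polarizable continuum model of acetonitrile in place of the gas phase raises the barrier, counted from the reactant at its lowest located minimum, by 2.5 kcal/mol. At B3LYP-D3(BJ)/def2-SVP, in electronic energy, the SMD (solvation model based on density) continuum model of acetonitrile in place of the gas phase raises the barrier, counted from the reactant at its lowest located minimum, by 2.0 kcal/mol. At B3LYP-D3(BJ)/def2-SVP, in electronic energy, a conductor-like polarizable continuum model of toluene in place of the gas phase raises the barrier, counted from the reactant at its lowest located minimum, by 1.3 kcal/mol. At B3LYP-D3(BJ)/def2-SVP, in electronic energy, the SMD (solvation model based on density) continuum model of toluene in place of the gas phase moves the barrier, counted from the reactant at its lowest located minimum, by 0.7 kcal/mol: the two values count as about the same.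

Where does the step lead? The path ends on a -3.2 kcal/mol reaction energy at ωB97M-V/def2-TZVP//B3LYP-D3(BJ)/def2-SVP in the gas phase, in electronic energy, between the minima at the two ends of the path. Beside it stands a -5.9 kcal/mol reaction energy at B3LYP-D3(BJ)/def2-SVP in the gas phase, in electronic energy, between the minima at the two ends of the path. I also note a 4.4 kcal/mol reaction energy at ωB97M-V/def2-TZVP//B3LYP-D3(BJ)/def2-SVP in the gas phase, in electronic energy, between the separate, relaxed molecules of the two sides. The blind forecast of -6.0 kcal/mol for the reaction energy in electronic energy between the separate, relaxed molecules of the two sides at ωB97M-V/def2-TZVP//B3LYP-D3(BJ)/def2-SVP in the gas phase turned out 10.4 kcal/mol too low.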